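The question is how high the barrier of the step `N(C(=S)N1[C@@H](c2ccc(cc2)F)CC(=N1)c1ccccc1)C[CH:2]=[CH2:9].[N+:6]([O-:7])#[C:3]c1ccc(F)cc1>>Fc1ccc(cc1)[C:3]1[CH2:9][C@@H:2]([O:7][N:6]=1)CNC(=S)N1N=C(c2ccccc2)C[C@@H]1c1ccc(cc1)F` stands and how long the forming bonds C9-C3 and C2-O7 are at its transition state.

On seeing the structures the forecaster judged that the nitrile oxide would add across the terminal alkene of the substrate in one concerted act. The forecaster saw the drawings, the bonds that change, the method and what was asked, but no number. The forecaster reasoned that the transition state should be early because the step would be strongly exothermic and the linear dipole would need to bend only partway. It pictured C3 and C9 as soft carbon centres with good overlap at the terminus. It thought that O7 would approach the substituted carbon C2 and stay further away. The forecaster concluded that C9-C3 should be the shorter of the two forming bonds at the transition state.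

The forecaster judged the alkene to be unactivated because its allylic aminomethyl substituent would be only a weak inductive acceptor and would offer no conjugation. It assumed that the para-fluoro group on the dipole would have little electronic effect. It assumed that an intrinsic electronic barrier for an aryl nitrile oxide and a terminal alkene would be the base of the estimate. The forecaster argued that dispersion contact between the dipole's aryl ring and the substrate's aryl groups should stabilize the transition state against the separate molecules. It concluded that the electronic barrier should therefore sit under that intrinsic value.

As drawn, the step is a cycloaddition of a nitrile oxide to a terminal alkene. Two bonds form between the reactants and the product, C9-C3 and C2-O7. The product carries a new five-membered ring with one nitrogen and one oxygen side by side.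

Both geometries and energies were produced by the neural network potential OrbMol v2. The potential was built to copy ωB97M-V with def2-TZVPD. Energies and geometries both include a correction from a small network taught on like steps at the potential's target DFT level. Barriers count from the isolated molecules, in gas-phase electronic energy.

In the calculation the step has a barrier of 10.6 kcal/mol. The blind guess of 8.0 kcal/mol for the barrier lay 2.6 kcal/mol too low. The step also has an energy of reaction of -53.9 kcal/mol between the isolated, relaxed molecules of the two sides. A single starting conformer stands behind the barrier.

The charges and the Wiberg bond orders are from GFN2-xTB. The two forming bonds have a bond order of 0.25 for C9-C3 at the saddle and a bond order of 0.17 for C2-O7. Inside the alkene and the dipole stand a bond order of 1.70 for C9-C2, a bond order of 2.07 for C3-N6 and a bond order of 1.37 for N6-O7.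

In the product the new bonds show a C9-C3 distance of 1.51 Å at the path's product end and a C2-O7 distance of 1.45 Å at the path's end.

The carbon-carbon bond comes out with C9-C3 of length 2.21 Å in the transition structure. The guess of 2.25 Å for C9-C3 lay 0.04 Å too long. For the carbon-oxygen bond the computed structure has C2-O7 at 2.30 Å at the saddle. The guess of 2.45 Å for C2-O7 turned out 0.15 Å too long.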